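`C[C:1]#[C:9]C.c1ccc2c(c1)O[B:8]([Cl:4])O2`

The bonds to account for are C1-B8 and C9-Cl4, which form, and B8-Cl4, which breaks, in `C[C:1]#[C:9]C.c1ccc2c(c1)O[B:8]([Cl:4])O2>>C/[C:1](=[C:9](\C)[Cl:4])[B:8]1Oc2ccccc2O1`. As drawn, from left to right, this step is a haloboration of an alkyne, boron and the halogen adding to one side over four centres. The alkyne is a chain of four carbons with the triple bond C1-C9 in the middle, and each of these two carbons carries one methyl group. Neither C1 nor C9 bears a hydrogen. The two ends of the alkyne are alike as drawn, so either carbon can take the boron. The partner is chlorocatecholborane, in which B8 has three neighbours: two oxygens and Cl4. The two oxygens tie B8 into a five-membered ring, made up of B8, both oxygens and two adjacent carbons of a benzene ring, and this ring is fused to the benzene ring. B8 has no fourth substituent as drawn. In the product C1-C9 is a double bond. C1 now bears its methyl group and B8, and C9 bears its methyl group and Cl4, with B8 and Cl4 cis to each other across C1-C9. In this class two molecules meet at the saddle point; level, geometries and harmonic frequencies: B3LYP-D3(BJ)/def2-SVP; ideal gases, 298.15 K, 1 atm each; barriers count from the separated molecules. Zero-point energy, thermal enthalpy and entropy all change on the way up; the first two changes, and minus the temperature times the third, make the electronic barrier a free energy of activation. In free energy the barrier of this step reads 32.5 kcal/mol, in electronic energy 20.8 kcal/mol: they differ by the correction, +11.7 kcal/mol. Two molecules become one unit at the saddle point, so free motion turns into vibration: the entropy term alone comes to +11.9 kcal/mol. Over 59 counted steps of the class: a median correction of +12.3 kcal/mol, +10.4 kcal/mol to +13.9 kcal/mol for four in five; this step's correction lies inside that range. On a further step of the class add 12.3 kcal/mol to the electronic barrier and keep a margin of 1.9 kcal/mol: that held in at least four of five counted steps. This step's own sum, 33.1 kcal/mol, misses the computed 32.5 kcal/mol by 0.6 kcal/mol: inside the margin.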